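Both reactants are four-membered lactones, `CCC[C@@:9]1(C)[CH2:3][C:7](=O)[O:5]1` for the propyl member and `C[C@@:9]1(c2ccc(F)cc2)[CH2:3][C:7](=O)[O:5]1` for the 4-fluorophenyl member. The ring in each runs from C9 through the methylene carbon C3 to the carbonyl carbon C7, then through the ring oxygen O5 back to C9. A methyl group sits on C9 in both molecules, and the second group on that carbon is the one that differs: propyl in one member, 4-fluorophenyl in the other. The change stands directly on a reacting atom. In the step, C3-C7 breaks and C9-O5 breaks, while C3-C9 rises to a double bond and O5-C7 rises to a double bond. Carbon dioxide leaves with C7 and O5, and the alkene keeps both groups of C9 on its substituted end.

The forecaster pictured positive character building on C9 as its bond to O5 stretched. An aryl ring on C9 should stabilise that positive character and conjugate with the new double bond to C3. Alkyl groups on C9 should do this much less effectively. The forecaster judged that the para fluorine would not remove much of that stabilisation. The forecaster concluded that the 4-fluorophenyl member would have the lower barrier, and it guessed a definite size for the gap.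

Unless something else is named, an energy here is an electronic energy at ωB97M-V/def2-TZVP on geometries from B3LYP-D3(BJ)/def2-SVP in the gas phase, and a barrier is counted from the reactant at its lowest located minimum. The blind forecast that the 4-fluorophenyl member would have the lower barrier holds: the barrier in electronic energy above the reactant at its lowest located minimum at ωB97M-V/def2-TZVP//B3LYP-D3(BJ)/def2-SVP in the gas phase for the propyl member, 38.0 kcal/mol, is higher than that for the 4-fluorophenyl member, 36.6 kcal/mol. On the size of the gap, the blind forecast of 4.0 kcal/mol for the gap by which the 4-fluorophenyl member would lie below the other, both barriers taken in electronic energy above the reactant at its lowest located minimum at ωB97M-V/def2-TZVP//B3LYP-D3(BJ)/def2-SVP in the gas phase, came out 2.6 kcal/mol too large. In the calculation, the barrier in electronic energy above the reactant at its lowest located minimum at ωB97M-V/def2-TZVP//B3LYP-D3(BJ)/def2-SVP in the gas phase of the 4-fluorophenyl member lies 1.4 kcal/mol below that of the propyl member.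

Now to the transition states themselves. The varied group stands on C9, and the bond to look at next is C9-O5, the one that joins C9 to the ring oxygen. In the optimised structures, C9-O5 at the transition state of the propyl member, 2.20 Å, is shorter than that bond at the transition state of the 4-fluorophenyl member, 2.29 Å. The other breaking bond, C3-C7, joins the methylene carbon to the carbonyl carbon: C3-C7 at the transition state of the 4-fluorophenyl member, 1.69 Å, is shorter than that bond at the transition state of the propyl member, 1.76 Å. Bond orders are Wiberg bond orders in the IAO basis, at B3LYP-D3(BJ)/def2-SVP. In each member the two breaking bonds can be set against each other. C9-O5 is further along than C3-C7 at the transition state of the propyl member, and at the transition state of the 4-fluorophenyl member, C9-O5 is further along than C3-C7. For the pair of breaking bonds as a whole, the mean share of their change in bond order that the two breaking bonds have made at the transition state of the propyl member, 60%, and that at the transition state of the 4-fluorophenyl member, 57%, are about the same. How evenly the two bonds change is a separate measure: the synchronicity at the transition state of the propyl member, 0.63, is larger than that at the transition state of the 4-fluorophenyl member, 0.51. Along the path, the transition state is central in both members. The end of the step comes next, with the alkene and carbon dioxide apart from each other: the reaction energy in electronic energy between the separate, relaxed molecules of the two sides at ωB97M-V/def2-TZVP//B3LYP-D3(BJ)/def2-SVP in the gas phase for the 4-fluorophenyl member, -7.1 kcal/mol, is lower than that for the propyl member, -5.1 kcal/mol.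

Does the C9-O5 distance at the transition state go along with the barrier in this pair?

In this pair the lower barrier in electronic energy above the reactant at its lowest located minimum at ωB97M-V/def2-TZVP//B3LYP-D3(BJ)/def2-SVP in the gas phase goes with the longer C9-O5 distance at the transition state.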